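The drawing places the groups at the reacting atoms: `[CH2:3]=[O+:7][O-:5].CO[C:6](C)=[CH2:1]>>CO[C@:6]1(C)[CH2:3][O:7][O:5][CH2:1]1`. As drawn, from left to right, this step is a 1,3-dipolar cycloaddition of a carbonyl oxide to an alkene. Two molecules stand on the left. The carbonyl oxide `[CH2:3]=[O+:7][O-:5]` is a chain of three heavy atoms: the methylene carbon C3 is doubly bonded to O7, which carries the formal positive charge, and terminal O5 carries the formal negative charge. Its partner `[CH2:1]=[C:6](C)OC` is an alkene whose double bond C6-C1 joins the methylene end C1 to C6, and C6 bears a methyl group and a methoxy group. C3 and C1 each carry two hydrogens. One molecule stands on the right, `CO[C:6]1(C)[CH2:3][O:7][O:5][CH2:1]1`, a five-membered ring containing an oxygen-oxygen bond. Two bonds form: C3-C6 joins the methylene carbon of the carbonyl oxide to the substituted alkene carbon, and O5-C1 joins the terminal oxygen to the methylene end of the alkene. C3-O7 drops to a single bond, and C6-C1 drops to a single bond. The formal charges on O7 and O5 are gone on the product side. C6 is drawn with a stereo mark in the product, but it is not a stereocentre: only the labels tell its ring branches apart. In this class two molecules become one; the level is B3LYP-D3(BJ)/def2-SVP in the gas phase, for geometries and harmonic frequencies too; each reaction energy is the difference between the separate, relaxed molecules of the two sides: what the product side has, less what the reactant side has; free energies are for ideal gases at 298.15 K, each species at 1 atm. A correction of +17.5 kcal/mol leads from this step's reaction energy of -59.3 kcal/mol in electronic energy to -41.8 kcal/mol in free energy. Two molecules end as one, so free motion has turned into vibration: the entropy term alone comes to +14.0 kcal/mol; beside the entropy term stands +3.5 kcal/mol of zero-point energy and thermal enthalpy. For the 22,021 computed steps of whatever class in which two molecules become one, the largest with 28 non-hydrogen atoms, +18.1 kcal/mol is the median correction, and from +16.1 kcal/mol to +19.7 kcal/mol lie four in five; so a step of no known class is estimated by its electronic reaction energy plus 18.1 kcal/mol, with 2.0 kcal/mol as the margin. That count is mostly of cycloadditions, though, and a whole class of any kind can lie outside its margin, often at about 15 kcal/mol. +17.9 kcal/mol is the median correction of 241 counted steps of this one class; four in five of them lie from +17.2 kcal/mol to +18.6 kcal/mol; this step's own correction lies inside that range. The reaction energy in free energy of a further step of this class is estimated by its electronic reaction energy plus 17.9 kcal/mol, the margin being 0.7 kcal/mol (how far that range reaches from its median); both margins are on the correction between the two kinds of energy, neither on the level's own error. For this step the count of molecules alone leads to -41.2 kcal/mol, the calculation to -41.8 kcal/mol: a gap of 0.6 kcal/mol, inside the count's margin of 2.0 kcal/mol. Worked with the class's median, -59.3 kcal/mol plus 17.9 kcal/mol comes to -41.4 kcal/mol, 0.4 kcal/mol from the computed -41.8 kcal/mol, inside the class's margin of 0.7 kcal/mol; the nearer estimate is the class's.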